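In `N[C:1](C[C:2](O)(O)[C:8](=O)O)=[O:5]>>N[C@@:1]1([O:5][C:8](=O)O)C[C:2]1(O)O` the bonds to be made are C2-C1 and C8-O5, and the bond to be broken is C2-C8. The class of this step gathers steps that start from one molecule, drawn from two public data sets and recomputed alike, in each of which, as here, a carbon-carbon bond forms, a carbon-oxygen bond forms, a carbon-carbon bond breaks and a carbon-oxygen double bond becomes a single bond. Of a structure only the changing bonds, and which of them have an atom in common, decide on membership; 10 non-hydrogen atoms is the largest member's size.

What is the starting molecule? The reactant, `N[C:1](=[O:5])C[C:2](O)(O)[C:8](=O)O`, is an open chain of four carbon atoms. C1, at one end, is the carbon of a primary amide: it bears the amino group and the double bond to O5, and its third neighbour is the methylene carbon. That methylene carbon links C1 to C2. C2 carries two hydroxy groups, which makes it a geminal diol carbon, and it is bonded to C8. C8 ends the chain as the carbon of a carboxylic acid, with its own carbonyl oxygen and hydroxy group.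

What happens at the reacting atoms? C8 leaves C2, taking its carbonyl oxygen and hydroxy group with it, and ends up on O5. C2 takes C1 as its new neighbour. C1-O5 drops to a single bond. At the saddle point the reacting atoms C1, C2, C8 and O5 form a ring of four atoms.

What is new in the product? `N[C@@:1]1([O:5][C:8](=O)O)C[C:2]1(O)O` contains a three-membered carbon ring made of C1, C2 and the methylene carbon. C1 now bears the amino group and O5 beside its two ring bonds, and as drawn it is a stereocentre. O5 links C1 to C8, and this end of the molecule is a carbonate half-ester.

Gas phase, electronic energies, barriers from the minimum at the reactant end of the path; the geometries come from B3LYP-D3(BJ)/def2-SVP. +1.4 kcal/mol: by so much this step's barrier moves from B3LYP-D3(BJ)/def2-SVP, 80.7 kcal/mol, to ωB97M-V/def2-TZVP, 82.1 kcal/mol. Eight of ten of the 119 steps of its class computed alike show a move between -3.0 kcal/mol and +3.2 kcal/mol, with a median of -0.3 kcal/mol: this step lies inside that span. In the median the class hardly moves, by -0.3 kcal/mol: what matters is the allowance; for a next step of this class computed alike, add the class's median to its barrier at B3LYP-D3(BJ)/def2-SVP and allow 3.5 kcal/mol either way for the barrier at ωB97M-V/def2-TZVP: it held in eight of ten or more of these steps. For this step the sum of 80.7 kcal/mol and the median is 80.4 kcal/mol; the barrier at ωB97M-V/def2-TZVP is 82.1 kcal/mol, 1.7 kcal/mol away, within the allowance; without the median the distance is 1.4 kcal/mol; here the barrier at B3LYP-D3(BJ)/def2-SVP taken as it is lies nearer than the sum. This step is itself among the 119 steps counted.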